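`C[N+:8]([BH-:7](c1ccco1)c1ccco1)=[CH2:5]>>C[N:8]([B:7](c1ccco1)c1ccco1)[CH3:5]`

`CC(C)[BH-:7](C(C)C)[N+:8](C)=[CH2:5]>>CC(C)[B:7](C(C)C)[N:8](C)[CH3:5]`

Each of the two reactions drawn here, read from left to right, is a hydride shift from boron to carbon in the Lewis adduct of a borane and an imine.

The 2-furyl member and the isopropyl member share one reacting core. In each, boron B7 carries a single hydrogen, H7, and is bonded to nitrogen N8. N8 also holds a methyl group and is double-bonded to the methylene carbon C5. As drawn, B7 has a formal negative charge and N8 a formal positive charge. In both reactions the B7-H7 bond breaks and the H7-C5 bond forms, and C5-N8 drops to a single bond. H7 passes from boron to carbon, with B7 and N8 staying bonded. The one change between the members is the pair of groups on B7. The 2-furyl member has two 2-furyl rings there, five-membered rings with one oxygen each, attached through the ring carbon next to that oxygen. The isopropyl member has two isopropyl groups there, each attached through the carbon that bears its two methyls. These groups stand directly on B7, an atom that loses a bond. Each product is neutral as drawn: B7 holds three groups, the two varied ones and N8, and N8 now carries two methyl groups.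

At 1.0 kcal/mol or less a gap counts as too close to call; each structure is optimised at B3LYP-D3(BJ)/def2-SVP, and the harmonic frequencies are computed on it at the same level; either member's barrier starts from the reactant at its lowest located minimum; the numbers compared are barriers at B3LYP-D3(BJ)/def2-SVP in the gas phase; the free energies are for 298.15 K, each molecule taken as an ideal gas at 1 atm.

In electronic energy, the 2-furyl member has a barrier of 33.0 kcal/mol and the isopropyl member one of 28.8 kcal/mol: the two lie 4.2 kcal/mol apart, and the isopropyl member has the lower barrier.

In free energy the calculation gives 31.9 kcal/mol for the 2-furyl member and 27.7 kcal/mol for the isopropyl member, a gap of 4.2 kcal/mol with the isopropyl member as the lower.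

Going from electronic energy to free energy, the barrier of the 2-furyl member moves by -1.1 kcal/mol, that of the isopropyl member by -1.1 kcal/mol: taken as the isopropyl member's barrier less the 2-furyl member's, the gap is -4.2 kcal/mol before the change and after, the same to the tenth.

With 130 pairs of 95 reactions of this class counted, by size, the median move is 0.8 kcal/mol for a barrier and 0.6 kcal/mol for a gap, and eight gaps of ten move by 1.3 kcal/mol or less; of the 83 pairs whose gap is called in electronic energy, the order in free energy is the same in 74, the reverse in none and too close to call in 9; the count takes in this pair too.

Turning to a further pair of the class, take the gap in electronic energy as the estimate of the gap in free energy, usually to within 1.3 kcal/mol; the barriers themselves move somewhat further: 0.8 kcal/mol in the median against 0.6 kcal/mol, less than twice as far; how true the harmonic treatment is lies outside these numbers.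

This pair's gap moves by 0.0 kcal/mol, within the allowance of 1.3 kcal/mol; the pair's order holds: the isopropyl member has the lower barrier in electronic energy and in free energy.

How often such an estimate holds was counted on some computed cases of the class; for further cases it may hold less often.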